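The forecaster had before it two drawn molecules, the list of bonds that change, and the level and medium of the question. It had no geometry, no energy and no bond order of any kind. To fix names, partner A is `[O-:3][N+:5]#[C:8]Br`, which bears O3, N5 and C8, and partner B is `[CH2:4]=[CH:7]C(=O)OCC#N`, which bears C4 and C7. Read from the drawings, C8-C4 forms and O3-C7 forms, and the product `N#CCOC(=O)[C@H:7]1[CH2:4][C:8](Br)=[N:5][O:3]1` holds a ring of five atoms made of O3, N5, C8, C4 and C7. Bromine stays on C8, and the ester group stays on C7.

From these structures the forecaster reasoned that both new bonds would arise in a single transition state, though to unequal extents. It mistook C8 for the nucleophilic end of its molecule, which in a nitrile oxide is the oxygen, and thought that C4 would act as the electrophilic end of the conjugated alkene. The carbon-carbon contact was therefore expected to be the tighter of the two at the saddle point, and the carbon-oxygen contact was expected to be the looser one. On the energy, the forecaster argued that the ester group should bring down the frontier orbitals of the alkene and that this should ease the addition. It assumed that the bromine would add little hindrance. The forecaster judged that the s-cis arrangement would keep the carbonyl group conjugated with the reacting double bond, so that the climb from the complex should be an easy one. Finally, the forecaster reasoned that an addition releasing much energy should reach its saddle point with both new bonds still long, and it guessed an early position.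

The optimised saddle point has the reacting atoms in a ring of five, with the ester carbonyl group s-cis to the reacting double bond, and its character as a saddle point rests on a single imaginary frequency of 357i cm-1. For the carbon-carbon contact the geometry shows a C8-C4 distance of 2.21 Å at the transition state; the forecast of 2.20 Å for C8-C4 came out 0.01 Å too short, which counts as a hit. Its endpoint on the same path is a C8-C4 distance of 1.51 Å at the product end of the path. The carbon-oxygen contact appears with an O3-C7 distance of 2.45 Å at the transition state. On this second distance, the forecast of 2.42 Å for O3-C7 came out 0.03 Å too short, which counts as a hit.

Lengths alone leave open how much bonding is present, and for that a definition is needed: by bond order is meant the Wiberg bond order in the IAO basis, by charge the IAO charge, at B3LYP-D3(BJ)/def2-SVP. In these terms, C8-C4 stands at 28% of its change in bond order at the transition state, and O3-C7 stands at 18% of its change in bond order. Over the pair, the two forming bonds have made 23% of their change in bond order on average. As to where the saddle point lies on the path, the blind forecast that the transition state would be early holds: this is an early transition state.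

What remains is the height of the climb, and a convention has to be stated beforehand: energies are given in electronic energy at ωB97M-V/def2-TZVP//B3LYP-D3(BJ)/def2-SVP in the gas phase, unless something else is named, and a barrier is counted from the complex of the two partners. One part of the cost is the deformation of each molecule on its way to the saddle point, where the electronic distortion energy of partner B at B3LYP-D3(BJ)/def2-SVP in the gas phase, 2.5 kcal/mol, is smaller than that of partner A, 12.5 kcal/mol. Against this stands an electronic interaction energy of -12.8 kcal/mol between the two distorted partners at the transition state at B3LYP-D3(BJ)/def2-SVP in the gas phase. The whole step ends with a -47.3 kcal/mol reaction energy in electronic energy between the minima at the two ends of the path at ωB97M-V/def2-TZVP//B3LYP-D3(BJ)/def2-SVP in the gas phase. For the climb itself the calculation arrives at a 13.8 kcal/mol barrier in electronic energy above the complex of the two partners at ωB97M-V/def2-TZVP//B3LYP-D3(BJ)/def2-SVP in the gas phase. The blind forecast of 11.5 kcal/mol for the barrier in electronic energy above the complex of the two partners at ωB97M-V/def2-TZVP//B3LYP-D3(BJ)/def2-SVP in the gas phase came out 2.3 kcal/mol too low.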